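Groups first, straight off the drawing. The step as drawn: `CC(C)(C)O[C:9](=[CH2:7])[CH2:6][O:1][S@:3](C)=O>>CC(C)(C)O[C:9]([CH2:7][S@@:3](C)(=O)=[O:1])=[CH2:6]`. In the reactant C9 carries a tert-butoxy group through its oxygen, a double bond to the methylene end C7, and a single bond to the methylene C6. C6 is tied to O1, and O1 to S3, which also bears a methyl group and a doubly bound oxygen. S3 has three neighbours here and is drawn as a stereocentre. As drawn, from left to right, this step is a [2,3] rearrangement of an allyl sulfinate to an allyl sulfone. The product is a methyl sulfone: S3 now has four neighbours, namely C7, the methyl carbon, O1 and the other oxygen, and it is drawn with no stereocentre. New on this side is the C7-S3 bond, which ties the old alkene end to sulfur. Gone is C6-O1, and C6 now has C9 as its sole heavy neighbour. C9-C6 rises to a double bond, with C6 as the methylene end of the product's alkene. C7-C9 drops to a single bond, and C7 becomes a methylene between C9 and S3. O1-S3 rises to a double bond. The transition state has the reacting atoms in a ring of five atoms: S3, O1, C6, C9 and C7. The energies are electronic, in the gas phase; both levels are run on one set of geometries, from B3LYP-D3(BJ)/def2-SVP; reaction energies are differences between the reactant and the product, each at its lowest located minimum. At B3LYP-D3(BJ)/def2-SVP this step's reaction energy is 4.6 kcal/mol; at ωB97M-V/def2-TZVP it is -11.2 kcal/mol; the shift is -15.8 kcal/mol; the two levels give the reaction energy opposite signs. Among the 97 steps counted for this class, the median shift is -14.6 kcal/mol, with eight of ten between -15.5 kcal/mol and -13.5 kcal/mol; this step is among those counted and lies under that span. With a further step of this class in hand, take 14.6 kcal/mol off its reaction energy at B3LYP-D3(BJ)/def2-SVP to estimate the one at ωB97M-V/def2-TZVP, give or take 1.1 kcal/mol, that span's farthest reach from its median; the margin tells how well the one level can stand in for the other in this class, not how accurate either is. Applied to this step, the rule turns 4.6 kcal/mol into -10.0 kcal/mol (less 14.6 kcal/mol); the value computed at ωB97M-V/def2-TZVP is -11.2 kcal/mol; the difference, 1.2 kcal/mol, is outside the margin.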